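`C/[C:4]([CH3:7])=[CH:6]/[C:2](C)=[N:9]/c1ccc(C#N)cc1`

Can you walk me through this reaction along its path, from one end to the other?

Let's begin with the bonds that have to be made and broken: H7-N9 is made and H7-C7 is broken in the reaction `C/[C:4]([CH3:7])=[CH:6]/[C:2](C)=[N:9]/c1ccc(C#N)cc1>>C[C:4](=[CH2:7])/[CH:6]=[C:2](/C)[NH:9]c1ccc(C#N)cc1`. The step drawn here, read from left to right, is a [1,5] sigmatropic shift of hydrogen from a methyl group, cis to the imine carbon and facing the lone pair of nitrogen, to the nitrogen of a 1-azadiene, giving a dienamine.

Read the left side atom by atom. C7 is a methyl carbon on C4, and C4 carries a second methyl group and a double bond to C6. C6 is joined by a single bond to C2, C2 carries a methyl group of its own and a double bond to N9, and N9 carries a benzene ring with a cyano group para to N9. H7 is one of the three hydrogens on C7. Between C7 and N9 stand three atoms: C4, C6 and C2.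

Now read the right side. The former H7 stands on N9, and C7 is a methylene end. Comparing the two drawings, C7-C4 rises to a double bond, C4-C6 drops to a single bond, C6-C2 rises to a double bond, and C2-N9 drops to a single bond. The benzene ring and its cyano group are drawn alike on both sides. H7 is the one atom that changes its neighbour.

Two conventions come in here: unless something else is named, barriers are counted from the minimum at the reactant end of the path and given in electronic energy, in the gas phase, at B3LYP-D3(BJ)/def2-SVP, and by bond order is meant the Wiberg bond order in the IAO basis.

Now we go along the path from the reactant end. Along the path the bonds change in one stage. Look at H7 and its neighbours C7 and N9: at 25% of the stretch of the path in which the bonds change, the electronic energy at B3LYP-D3(BJ)/def2-SVP in the gas phase is 16.4 kcal/mol above the minimum at the reactant end of the path, with H7-N9 at 1.63 Å (bond order 0.15), H7-C7 at 1.14 Å (0.77).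

Where does the transition state lie? The transition state lies at 43% of the stretch of the path in which the bonds change. How high does it stand? The climb comes out as a 24.9 kcal/mol barrier above the minimum at the reactant end of the path, in electronic energy at B3LYP-D3(BJ)/def2-SVP in the gas phase. Beside it stands a 29.4 kcal/mol barrier above the minimum at the reactant end of the path, in electronic energy at ωB97M-V/def2-TZVP//B3LYP-D3(BJ)/def2-SVP in the gas phase.

What share of their change in bond order have the two bonds made there? The two forming and breaking bonds have made 52% of their change in bond order at the transition state, on average: by that measure (under 40% early, over 60% late) it is central; where it lies on the way, in per cent of the stretch, is another measure.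

Return to H7, C7 and N9: at 52% of the stretch of the path in which the bonds change, the electronic energy at B3LYP-D3(BJ)/def2-SVP in the gas phase is 22.2 kcal/mol above the minimum at the reactant end of the path, with H7-N9 at 1.17 Å (bond order 0.61), H7-C7 at 1.53 Å (0.27).

From the point at 52% of that stretch the energy has 18.6 kcal/mol yet to fall to the minimum at the product end of the path. Next comes a reaction energy that comes to 3.6 kcal/mol between the minima at the two ends of the path, in electronic energy at B3LYP-D3(BJ)/def2-SVP in the gas phase.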